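The path begins at its reactant end, with every ring bond of the tetrazole still in place, in the step drawn as `CC(C)(C)C[c:3]1[n:2][n:6][n:7](C)[n:4]1>>CC(C)(C)C[C:3]#[N+:4][N-:7]C.[N:6]#[N:2]`. The step drawn here, read from left to right, is a loss of dinitrogen from a 2,5-disubstituted tetrazole to a nitrile imine. The reactant, `Cn1nnc(CC(C)(C)C)n1`, has a five-membered ring of one carbon atom and four nitrogen atoms. With labels it is `CC(C)(C)C[c:3]1[n:2][n:6][n:7](C)[n:4]1`. Going round the ring, C3 is bonded to N2, N2 to N6, N6 to N7, N7 to N4, and N4 back to C3. The one ring carbon, C3, carries a neopentyl group: a methylene carbon with two hydrogens is attached to C3, and that methylene carbon is attached to a quaternary carbon bearing three methyl groups. N7 carries a methyl group. N2, N6 and N4 carry no substituent. N4 therefore stands between the two substituted ring atoms, bonded to both C3 and N7, and the unsubstituted pair N2 and N6 fills the opposite side of the ring. The tetrazole is drawn with no formal charge.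

Two bonds break, C3-N2 and N7-N6, and both are bonds of the ring. No bond forms between atoms that were unbonded in the reactant. The ring is cut into two fragments, one made of N2 and N6, the other of C3, N4 and N7. The first fragment is dinitrogen, `[N:6]#[N:2]`, in which N6-N2 is drawn as a triple bond and which carries no substituent. The second is the nitrile imine `CC(C)(C)C[C:3]#[N+:4][N-:7]C`, an open chain in which C3-N4 is drawn as a triple bond and N4 stays bonded to N7. This chain is drawn with a formal positive charge on N4 and a formal negative charge on N7, and the two cancel. The neopentyl group stays on C3 and the methyl group stays on N7, which puts these groups at the two ends of the chain, with N4 bare in the middle. The bond from C3 to the methylene carbon and the bond from N7 to the methyl carbon stay in place, and no hydrogen moves. Counted from the minimum at the reactant end of the path, the energies are electronic, at B3LYP-D3(BJ)/def2-SVP in the gas phase; how far a bond has come is measured by the share made of its change in Wiberg bond order from end to end of the path. The barrier comes to 43.5 kcal/mol, the reaction energy to +24.1 kcal/mol. The saddle point in numbers: C3-N2 1.81 Å (bond order 0.52) and N7-N6 2.13 Å (bond order 0.35). 68%: so far, on the mean, the two breaking bonds have come at the saddle point; over 74 steps of the class, computed alike, the median is 68%, and the middle eight tenths run from 67% to 71%: this step lies at that median. Cut in two at their median reaction energy, +20.4 kcal/mol, these steps stand so: the less uphill half has its saddle points at a median of 68%, the other half at 69%: within a point of each other: in this class the two halves do not part; this step is of the more uphill half. Its class beside two others computed alike, in the order of their median reaction energies; each gives that median and the median of how far the bonds have come at the saddle points: a 1,3-dipolar cycloaddition of a nitrone to an alkyne, 223 steps: -43.3 kcal/mol, 31%; a ring closure of an alpha-diazoimine to a 1,2,3-triazole, 54 steps: -22.4 kcal/mol, 20%; this step's class, 74 steps: +20.4 kcal/mol, 68%. Eight of ten or more of the steps of this step's class keep within 3 points of its median; allow for as much on a next step of the class.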